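`c1ccc([C:4]([O:2][CH2:6][CH:1]=[CH2:7])=[S:3])cc1>>c1ccc([C:4](=[O:2])[S:3][CH2:7][CH:1]=[CH2:6])cc1` is the phenyl member, and `N#C[C:4]([O:2][CH2:6][CH:1]=[CH2:7])=[S:3]>>N#C[C:4](=[O:2])[S:3][CH2:7][CH:1]=[CH2:6]` is the cyano member. Each of the two reactions drawn here, read from left to right, is a [3,3] rearrangement of an O-allylic thiono compound to the S-allylic thiolo compound, drawn as one step.

The single change between the two structures lies on C4: the phenyl member carries a phenyl ring there, and the cyano member carries a cyano group. The rest of the drawing is common to both. Each reactant has C4 joined by a double bond to S3 and by a single bond to O2. O2 is joined to the methylene carbon C6, C6 to C1, and C1 by a double bond to the terminal carbon C7. In both reactions the bond S3-C7 forms and the bond O2-C6 breaks. In the same step, C4-O2 rises to a double bond, S3-C4 drops to a single bond, C6-C1 rises to a double bond, and C1-C7 drops to a single bond. The reacting atoms S3, C4, O2, C6, C1 and C7 form a ring of six atoms at the transition state. C4 belongs to that ring and is an end of neither the forming nor the breaking bond; it stands next to S3 and O2, which are. The varied group is attached directly to C4. In each product, C4 keeps that group, S3 carries the allyl unit through C7, and C6 is the terminal carbon.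

Both members' barriers are counted from the reactant at its lowest located minimum; the geometries come from B3LYP-D3(BJ)/def2-SVP for both levels; all barriers here are electronic energies in the gas phase; a gap is called only where it is larger than 1.0 kcal/mol. At B3LYP-D3(BJ)/def2-SVP one finds a barrier of 28.3 kcal/mol for the phenyl member and of 25.9 kcal/mol for the cyano member; between the two lies a gap of 2.4 kcal/mol, the cyano member being the lower. For the phenyl member the barrier at B3LYP-D3(BJ)/def2-TZVP is 26.9 kcal/mol, for the cyano member it is 24.0 kcal/mol; between the two lies a gap of 2.9 kcal/mol, the cyano member being the lower. Between B3LYP-D3(BJ)/def2-SVP and B3LYP-D3(BJ)/def2-TZVP the two barriers move by -1.4 kcal/mol (the phenyl member) and -1.9 kcal/mol (the cyano member); taken as the cyano member's barrier less the phenyl member's, the gap is -2.4 kcal/mol at B3LYP-D3(BJ)/def2-SVP and -2.9 kcal/mol at B3LYP-D3(BJ)/def2-TZVP, a move of 0.5 kcal/mol. With 143 pairs of 121 reactions of this class counted, by size, the median move is 1.4 kcal/mol for a barrier and 0.3 kcal/mol for a gap, and eight gaps of ten move by 0.8 kcal/mol or less; the order that is called at B3LYP-D3(BJ)/def2-SVP, in 79 pairs, stands at B3LYP-D3(BJ)/def2-TZVP in 63, is turned round in none and is too close to call in 16; this pair is one of those counted. For a further pair of this class, the gap at B3LYP-D3(BJ)/def2-SVP stands for the gap at B3LYP-D3(BJ)/def2-TZVP, give or take 0.8 kcal/mol in eight cases of ten; a single barrier is another matter: its median move, 1.4 kcal/mol, is at least twice the gap's, 0.3 kcal/mol; these numbers are on the change of level alone, not on how true either level is. Here the gap moves by 0.5 kcal/mol and so lies within the 0.8 kcal/mol that eight of ten keep; the pair's order holds: the cyano member has the lower barrier at B3LYP-D3(BJ)/def2-SVP and at B3LYP-D3(BJ)/def2-TZVP.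

How often such an estimate holds was counted on some computed cases of the class; for further cases it may hold less often.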